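The question is how high the barrier of the step `FC(F)(F)[C:1]([CH:7]=[CH2:5])=[CH2:4].Fc1cc(F)cc(C[CH:2]=[O:9])c1>>Fc1cc(F)cc(C[C@@H:2]2[CH2:5][CH:7]=[C:1](C(F)(F)F)[CH2:4][O:9]2)c1` is, and how that figure depends on the kind of energy and on the starting point of the count.

The diene `[CH2:5]=[CH:7][C:1](=[CH2:4])C(F)(F)F` carries the trifluoromethyl group on C1. C1 is bonded to the methylene end C4 and to C7, and C7 carries the methylene end C5. The aldehyde `[O:9]=[CH:2]Cc1cc(F)cc(F)c1` has its carbon C2 double-bonded to O9, and a difluorobenzyl arm stands on C2. C5-C2 forms and C4-O9 forms, so a ring of six atoms closes. C2-O9 drops to a single bond, C1-C4 and C5-C7 drop to single bonds, and C7-C1 rises to a double bond.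

The step drawn here, read from left to right, is a hetero-Diels-Alder reaction of a diene with a heterodienophile.

The forecaster reasoned that the trifluoromethyl group would draw density away from the diene and weaken its donor capacity. It expected the plain aldehyde to be a weak acceptor. The forecaster concluded that this poor electronic match would set the barrier. For the reaction energy, the forecaster reasoned that trading one carbon-oxygen pi bond and one carbon-carbon pi bond for two sigma bonds would release energy. It expected less release than in an all-carbon cycloaddition because the carbonyl pi bond should be strong.

Now to the figures: unless something else is named, barriers are counted from the separated molecules and given in electronic energy, in the gas phase, at ωB97M-V/def2-TZVP//B3LYP-D3(BJ)/def2-SVP. The path computed for this step runs through the exo saddle point. The calculation assigns the step a 22.7 kcal/mol barrier above the separated molecules, in electronic energy at ωB97M-V/def2-TZVP//B3LYP-D3(BJ)/def2-SVP in the gas phase. The blind forecast of 30.0 kcal/mol for the barrier in electronic energy above the separated molecules at ωB97M-V/def2-TZVP//B3LYP-D3(BJ)/def2-SVP in the gas phase lies 7.3 kcal/mol over the calculated value.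

The same saddle point can be quoted in other kinds of energy. The zero-point correction brings a 24.8 kcal/mol barrier above the separated molecules, in electronic energy with zero-point energy at ωB97M-V/def2-TZVP//B3LYP-D3(BJ)/def2-SVP in the gas phase. Enthalpy comes out as a 23.9 kcal/mol barrier above the separated molecules, in enthalpy at ωB97M-V/def2-TZVP//B3LYP-D3(BJ)/def2-SVP in the gas phase. The next kind of energy gives a 37.9 kcal/mol barrier above the separated molecules, in free energy (harmonic, 1 atm) at ωB97M-V/def2-TZVP//B3LYP-D3(BJ)/def2-SVP in the gas phase. Grimme's treatment of the low modes gives a 39.5 kcal/mol barrier above the separated molecules, in free energy (low modes after Grimme, 1 atm) at ωB97M-V/def2-TZVP//B3LYP-D3(BJ)/def2-SVP in the gas phase.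

The standard state of a free energy for dissolved species is the reference concentration assigned to each of them, conventionally the molar one. On that footing the step has a 36.0 kcal/mol barrier above the separated molecules, in free energy (harmonic, 1 M) at ωB97M-V/def2-TZVP//B3LYP-D3(BJ)/def2-SVP in the gas phase. The low-mode treatment then gives a 37.6 kcal/mol barrier above the separated molecules, in free energy (low modes after Grimme, 1 M) at ωB97M-V/def2-TZVP//B3LYP-D3(BJ)/def2-SVP in the gas phase.

The starting point of the count is a separate choice, and the complex of the two partners offers a second zero. Counted from that complex, the step has a 28.6 kcal/mol barrier above the complex of the two partners, in electronic energy at ωB97M-V/def2-TZVP//B3LYP-D3(BJ)/def2-SVP in the gas phase. The free-energy count from the same zero gives a 32.0 kcal/mol barrier above the complex of the two partners, in free energy (harmonic, 1 atm) at ωB97M-V/def2-TZVP//B3LYP-D3(BJ)/def2-SVP in the gas phase.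

What remains is where the step leads. The path has a -25.7 kcal/mol reaction energy between the minima at the two ends of the path, in electronic energy at ωB97M-V/def2-TZVP//B3LYP-D3(BJ)/def2-SVP in the gas phase. The geometry method gives a -22.8 kcal/mol reaction energy between the minima at the two ends of the path, in electronic energy at B3LYP-D3(BJ)/def2-SVP in the gas phase. The two sides show a -31.6 kcal/mol reaction energy between the separate, relaxed molecules of the two sides, in electronic energy at ωB97M-V/def2-TZVP//B3LYP-D3(BJ)/def2-SVP in the gas phase. The blind forecast of -22.0 kcal/mol for the reaction energy in electronic energy between the separate, relaxed molecules of the two sides at ωB97M-V/def2-TZVP//B3LYP-D3(BJ)/def2-SVP in the gas phase lies 9.6 kcal/mol over the calculated value.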